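`[H]/N=[CH:8]\[CH:4](O)/[C:1](O)=[N:5]/C`

How does this step run, and how high is its barrier?

The bonds change in a ring of four reacting atoms at the saddle point, C1, C4, C8 and N5, and the step as drawn is `[H]/N=[CH:8]\[CH:4](O)/[C:1](O)=[N:5]/C>>[H]/N=[CH:8]\[N:5](C)/[C:1](O)=[CH:4]\O`. A carbon-nitrogen bond forms, a carbon-carbon bond breaks, a carbon-carbon single bond becomes a double bond and a carbon-nitrogen double bond becomes a single bond: this pattern the step shares with the other members of its class, steps that start from one molecule, all from a public data set, all recomputed at one level. In the steps of one class the same bonds change and the same ones share an atom; the members have at most 10 non-hydrogen atoms.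

The reactant is an open chain. C8 carries one hydrogen, is double-bonded to a nitrogen that bears a hydrogen, and is singly bonded to C4. C4 carries a hydrogen and a hydroxyl group and links C8 to C1. C1 carries another hydroxyl group and is double-bonded to N5, and N5 bears a methyl group. In this step the new bond N5-C8 forms and C4-C8 breaks, while C1-C4 rises to a double bond and N5-C1 drops to a single bond. What is new in the product is a nitrogen, N5, with three carbon neighbours: C1, C8 and the methyl carbon. C8 now has N5 as its neighbour in place of C4, and C4 now bears a hydroxyl group and a hydrogen on a double bond to C1, which bears the other hydroxyl group.

The two barriers are taken from the minimum at the reactant end of the path; one level serves throughout, B3LYP-D3(BJ)/def2-SVP in the gas phase, for geometries and harmonic frequencies too; in this class one molecule passes through the saddle point. To the electronic barrier is added the change in zero-point energy, the energy that a molecule's vibrations keep even at absolute zero. With zero-point energy the barrier of this step reads 48.9 kcal/mol, in electronic energy 50.1 kcal/mol: they differ by the correction, -1.2 kcal/mol. 281 of this class's steps give a median correction of -2.1 kcal/mol; their middle four fifths span -3.2 kcal/mol to -1.4 kcal/mol; the step told here lies over that range. For a further step of the class: its electronic barrier less 2.1 kcal/mol, margin 1.1 kcal/mol: enough in at least four of five counted steps. 50.1 kcal/mol less 2.1 kcal/mol leaves 48.0 kcal/mol; computed: 48.9 kcal/mol; the gap, 0.9 kcal/mol, lies inside the margin; the margin is the longer of that range's two sides from the median, so a step beyond the end nearer the median can still lie inside it.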